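Bonds to sort out in `C[S@:1](=[O:9])[CH2:7]/[CH:8]=[CH:3]/C1CC1>>C[S:1][O:9][C@@H:3](C1CC1)[CH:8]=[CH2:7]`: C3-O9 has to be made and C7-S1 has to be broken. The step drawn here, read from left to right, is a [2,3]-sigmatropic rearrangement of an allylic sulfoxide or selenoxide (the Mislow-Evans type).

Start with the reactant, `C[S@:1](=[O:9])[CH2:7]/[CH:8]=[CH:3]/C1CC1`. S1 carries three groups: a methyl group, O9 on a drawn double bond, and the methylene carbon C7. S1 is a stereocentre as drawn. C7 is joined to C8, and C8 is double-bonded to C3. Across that double bond, C7 on C8 and the cyclopropyl group on C3 are drawn trans. C8 and C3 each bear one hydrogen, and C7 bears two. Note to self: read the reacting atoms as a chain, O9, S1, C7, C8, C3. The two ends of that chain, O9 and C3, are the atoms that have to bond. The cyclopropyl group is a three-membered carbon ring, and none of its bonds is on the list of changes. The methyl group on S1 is a bystander too.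

Besides the two bonds above, three bonds change order in the same step. C8-C7 rises to a double bond, C3-C8 drops to a single bond, and S1-O9 drops to a single bond. At the saddle point the reacting atoms S1, O9, C3, C8 and C7 form a ring of five atoms.

The product is `[CH2:7]=[CH:8][C@@H:3]([O:9][S:1]C)C1CC1`. New in it are the C3-O9 bond and the double bond between C8 and the methylene end C7. S1 now bears just the methyl group and O9, and C3 is a stereocentre bearing O9, one hydrogen, the cyclopropyl group and C8.

Electronic energies in the gas phase, barriers from the reactant at its lowest located minimum; both levels on geometries from B3LYP-D3(BJ)/def2-SVP.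

This step's barrier reads 12.5 kcal/mol at B3LYP-D3(BJ)/def2-SVP and 19.6 kcal/mol at B3LYP-D3(BJ)/def2-TZVP, a move by +7.1 kcal/mol.

In its class, 114 steps computed alike, the same change comes to +5.9 kcal/mol in the median and to between +2.4 kcal/mol and +7.3 kcal/mol in eight of ten: this step lies inside that span.

What to allow for on a next step of this class computed alike: 3.5 kcal/mol around the barrier at B3LYP-D3(BJ)/def2-SVP with the class's median added, as in eight of ten or more of these steps.

On this step itself 12.5 kcal/mol with the median added gives 18.4 kcal/mol, 1.2 kcal/mol from the 19.6 kcal/mol at B3LYP-D3(BJ)/def2-TZVP: within that allowance; without the median added the miss is 7.1 kcal/mol; this step is one of the 114 steps counted.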